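`CO[C:5](=[CH2:3])[O:1][CH2:7][C:8]#[C:4]c1cccc(F)c1>>CO[C:5]([CH2:3][C:4](c1cccc(F)c1)=[C:8]=[CH2:7])=[O:1]`

`CO[C:5](=[CH2:3])[O:1][CH2:7][C:8]#[C:4]C1CCCC1>>CO[C:5]([CH2:3][C:4](C1CCCC1)=[C:8]=[CH2:7])=[O:1]`

As drawn, from left to right, either reaction is a propargyl Claisen-type [3,3]-sigmatropic rearrangement to an allene.

The two reactants differ at one place: the group on C4 is a 3-fluorophenyl ring in the 3-fluorophenyl member and a cyclopentyl ring in the cyclopentyl member. The remainder of the drawing is common to both. Each reactant has a methylene carbon, C3, doubly bonded to C5, and C5 also bears a methoxy group and O1. O1 is bonded to the methylene carbon C7, C7 to C8, and C8 is triply bonded to C4. In the same step, C3-C4 forms and O1-C7 breaks. C5-O1 rises to a double bond, C3-C5 drops to a single bond, and C7-C8 rises to a double bond. C8-C4, a triple bond in the reactant, is a double bond in the product. At the transition state, O1, C5, C3, C4, C8 and C7 form a ring of six atoms. The varied group stands directly on C4, an atom that gains a bond. In the 3-fluorophenyl member, C4 is bonded to a carbon of a benzene ring, and the fluorine stands meta to that carbon. In the cyclopentyl member, C4 is bonded to a carbon of a saturated five-membered ring. Each product is a methyl ester in which O1 is the carbonyl oxygen on C5. C3 is a methylene group joining C5 to C4, and C4, C8 and C7 make up an allene that ends in a methylene group at C7.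

Either member's barrier starts from the reactant at its lowest located minimum; two barriers that lie 1.0 kcal/mol or less apart count as too close to call; the energies at both levels rest on the geometries optimised at B3LYP-D3(BJ)/def2-SVP; the numbers compared are electronic energies in the gas phase.

At M06-2X/def2-TZVP, the 3-fluorophenyl member has a barrier of 28.8 kcal/mol and the cyclopentyl member one of 27.7 kcal/mol: the cyclopentyl member has the lower barrier, by 1.1 kcal/mol.

The 3-fluorophenyl member comes to a barrier of 27.0 kcal/mol at ωB97M-V/def2-TZVP, the cyclopentyl member to one of 26.3 kcal/mol: the two lie 0.7 kcal/mol apart, too close to call.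

The change from M06-2X/def2-TZVP to ωB97M-V/def2-TZVP moves the 3-fluorophenyl member's barrier by -1.8 kcal/mol and the cyclopentyl member's by -1.4 kcal/mol; the cyclopentyl member's barrier less the 3-fluorophenyl member's makes a gap of -1.1 kcal/mol before the change and of -0.7 kcal/mol after, a move of 0.4 kcal/mol.

With 100 pairs of 73 reactions of this class counted, the median size of a barrier's move is 1.5 kcal/mol, that of a gap's move 0.2 kcal/mol; 0.6 kcal/mol or less is the move of eight gaps in ten; the order that is called at M06-2X/def2-TZVP, in 78 pairs, stands at ωB97M-V/def2-TZVP in 74, is turned round in none and is too close to call in 4; this pair is one of those counted.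

Should a further pair of this class come up, what the gap is at M06-2X/def2-TZVP serves as the estimate at ωB97M-V/def2-TZVP, and eight of ten stay within 0.6 kcal/mol of that; against a gap's 0.2 kcal/mol, a barrier's own median move is 1.5 kcal/mol: twice as much or more; how true either level is lies outside these numbers.

For this pair the gap's move is 0.4 kcal/mol: within the 0.6 kcal/mol that covers eight cases of ten; and the order that is called at M06-2X/def2-TZVP cannot be called at ωB97M-V/def2-TZVP.

How often such an estimate holds was counted on some computed cases of the class; for further cases it may hold less often.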